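`CC/[CH:2]=[CH:5]/[CH:7]=[CH2:1].O=C[C:4](Cl)=[CH2:3]`

The bonds I have to make are C1-C4 and C2-C3, and I read them off `CC/[CH:2]=[CH:5]/[CH:7]=[CH2:1].O=C[C:4](Cl)=[CH2:3]>>CC[C@H:2]1[CH:5]=[CH:7][CH2:1][C@@:4](Cl)(C=O)[CH2:3]1`. Nothing breaks outright in this drawing. C4-C3 drops to a single bond. C1-C7 drops to a single bond as well, and so does C5-C2. C7-C5 rises to a double bond. C2 carries the ethyl group. C4 carries the chlorine and the formyl group. C1 and C3 are methylene ends. The drawn product holds a six-membered ring.

The step drawn here, read from left to right, is a Diels-Alder reaction.

Now the path. The saddle point and the minima on both sides were optimised at B3LYP-D3(BJ)/def2-SVP. At that saddle point the reacting atoms form a ring of six atoms. Its shape is endo, with the formyl group's carbonyl s-cis to the reacting C4-C3 double bond. I keep this one set of structures from here on. Every other level is a single point on those geometries. So I have three questions. How high is the barrier at the level that made the structures? What does each other level give? How far does each of those sit from the starting value?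

I fix the convention now: unless the sentence names something else, read every energy as electronic energy at B3LYP-D3(BJ)/def2-SVP in the gas phase and every barrier as measured from the separated molecules.

I begin where the structures were made. The calculation gives a barrier that comes to 8.6 kcal/mol above the separated molecules, in electronic energy at B3LYP-D3(BJ)/def2-SVP in the gas phase. For the whole step I write down a -45.6 kcal/mol reaction energy between the separate, relaxed molecules of the two sides, in electronic energy at B3LYP-D3(BJ)/def2-SVP in the gas phase.

Next I keep the functional and the basis set and take away the dispersion term. That leaves B3LYP/def2-SVP. Here I get a barrier that comes to 18.9 kcal/mol above the separated molecules, in electronic energy at B3LYP/def2-SVP//B3LYP-D3(BJ)/def2-SVP in the gas phase. Beside it goes a -35.9 kcal/mol reaction energy between the separate, relaxed molecules of the two sides, in electronic energy at B3LYP/def2-SVP//B3LYP-D3(BJ)/def2-SVP in the gas phase. What does the term itself do to the barrier? At B3LYP-D3(BJ)/def2-SVP, in electronic energy, the D3(BJ) dispersion term lowers the barrier, counted from the separated molecules, by 10.3 kcal/mol.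

I put the dispersion term back and change the basis set, one at a time. I take B3LYP-D3(BJ)/6-31G(d) now. On those geometries I get a barrier that comes to 8.0 kcal/mol above the separated molecules, in electronic energy at B3LYP-D3(BJ)/6-31G(d)//B3LYP-D3(BJ)/def2-SVP in the gas phase. For the whole step I note a -45.2 kcal/mol reaction energy between the separate, relaxed molecules of the two sides, in electronic energy at B3LYP-D3(BJ)/6-31G(d)//B3LYP-D3(BJ)/def2-SVP in the gas phase. How far is that from my starting value? With B3LYP-D3(BJ)/def2-SVP as the reference, B3LYP-D3(BJ)/6-31G(d)//B3LYP-D3(BJ)/def2-SVP moves the barrier, counted from the separated molecules, by no more than 0.6 kcal/mol, in electronic energy in the gas phase: the two values count as about the same.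

On to the other basis set, B3LYP-D3(BJ)/def2-TZVP. On the same geometries I get a barrier that comes to 11.9 kcal/mol above the separated molecules, in electronic energy at B3LYP-D3(BJ)/def2-TZVP//B3LYP-D3(BJ)/def2-SVP in the gas phase. Its partner for the whole step is a -38.1 kcal/mol reaction energy between the separate, relaxed molecules of the two sides, in electronic energy at B3LYP-D3(BJ)/def2-TZVP//B3LYP-D3(BJ)/def2-SVP in the gas phase. I ask for the shift again. With B3LYP-D3(BJ)/def2-SVP as the reference, B3LYP-D3(BJ)/def2-TZVP//B3LYP-D3(BJ)/def2-SVP gives a barrier, counted from the separated molecules, that is 3.3 kcal/mol higher, in electronic energy in the gas phase.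

One name remains, with another functional and another basis set in one go: M06-2X/6-311+G(d,p). On the same geometries I read a barrier that comes to 12.2 kcal/mol above the separated molecules, in electronic energy at M06-2X/6-311+G(d,p)//B3LYP-D3(BJ)/def2-SVP in the gas phase. The step as a whole carries a -48.3 kcal/mol reaction energy between the separate, relaxed molecules of the two sides, in electronic energy at M06-2X/6-311+G(d,p)//B3LYP-D3(BJ)/def2-SVP in the gas phase. One shift is still open. With B3LYP-D3(BJ)/def2-SVP as the reference, M06-2X/6-311+G(d,p)//B3LYP-D3(BJ)/def2-SVP gives a barrier, counted from the separated molecules, that is 3.6 kcal/mol higher, in electronic energy in the gas phase.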